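`CC(C)O[C:4](=[O:5])[CH:3]=[C:2]=[O:8].FC(F)(F)[C:1](C(F)(F)F)=[O:9]`

Two trifluoromethyl groups sit on C1 and an isopropyl ester group sits on C3 in the step `CC(C)O[C:4](=[O:5])[CH:3]=[C:2]=[O:8].FC(F)(F)[C:1](C(F)(F)F)=[O:9]>>CC(C)O[C:4]1=[CH:3][C:2](=[O:8])[O:9][C:1](C(F)(F)F)(C(F)(F)F)[O:5]1`.

As drawn, from left to right, this step is a [4+2] cycloaddition of an alpha-oxoketene with a carbonyl compound to a 1,3-dioxin-4-one.

What is each molecule on the left? One reactant is an open chain. An isopropoxy oxygen is bonded to C4, C4 has a double bond to O5 and a single bond to C3, C3 bears one hydrogen and has a double bond to C2, and C2 has a double bond to O8. The other reactant is a ketone, with a double bond between C1 and O9.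

What stands on the right? The product is one molecule, built around a ring of six atoms. Its ring runs from C4 to C3, C2, O9, C1 and O5, and then back to C4.

Which bonds are new, and which are gone? Two bonds form, and each joins the two reactants: O5-C1 forms, and C2-O9 forms. None of the drawn bonds is gone entirely. C1-O9 drops to a single bond, O5-C4 drops to a single bond, and C3-C2 drops to a single bond. C4-C3 rises to a double bond.

What surrounds the reacting atoms in the product? C1 is bonded to two ring oxygens, O5 and O9. C2 is a carbonyl carbon, with O8 outside the ring and O9 inside it. C4 is bonded to two oxygens, O5 and the isopropoxy oxygen. C3 is the one ring atom that bears a hydrogen.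

Only the level of the energy changes: the geometries are those of B3LYP-D3(BJ)/def2-SVP; the energies are electronic, in the gas phase; a reaction energy is the difference between the separate, relaxed molecules of the two sides.

This step's reaction energy reads -22.2 kcal/mol at M06-2X/def2-TZVP and -20.3 kcal/mol at ωB97M-V/def2-TZVP; that is a shift of +1.9 kcal/mol.

In this class, with 473 steps counted, the median shift is +1.9 kcal/mol and eight of ten fall between +1.2 kcal/mol and +2.5 kcal/mol; this step is among those counted and lies inside that span.

Given a further step of the class, the estimate of the reaction energy at ωB97M-V/def2-TZVP is the value at M06-2X/def2-TZVP plus 1.9 kcal/mol, allowing 0.7 kcal/mol, as far as that span reaches from the median; such a margin covers the move from one level to the other and says nothing of the error left at the second.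

Worked on this step, -22.2 kcal/mol plus 1.9 kcal/mol makes -20.3 kcal/mol: the value at ωB97M-V/def2-TZVP, to the tenth.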